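Across `[N-:2]=[N+:6]=[O:3].CCC[C:5]1=[CH:8]CCCC1>>CCC[C@:5]12CCCC[C@H:8]1[O:3][N:6]=[N:2]2` the bonds to be made are O3-C8 and N2-C5. As drawn, from left to right, this step is a 1,3-dipolar cycloaddition of nitrous oxide to an alkene. The left side holds two molecules. The first, `[N-:2]=[N+:6]=[O:3]`, is an open chain of three atoms with N6 in the middle, joined to N2 and to O3 by double bonds; as drawn, N2 bears the negative formal charge and N6 the positive one. The second, `CCC[C:5]1=[CH:8]CCCC1`, is a cyclohexene with a propyl chain, and its six-membered ring contains the double bond C8-C5. The propyl chain stands on C5, and C8 carries one hydrogen. The right side holds one molecule, `CCC[C@:5]12CCCC[C@H:8]1[O:3][N:6]=[N:2]2`, with two fused rings. O3-C8 forms between the oxygen end of the nitrous oxide and the alkene carbon that carries the hydrogen, while N2-C5 forms between the nitrogen end and the alkene carbon that carries the propyl chain. The drawing breaks no bond outright: C8-C5 drops to a single bond, and O3-N6 drops to a single bond. The new five-membered ring runs through C5, C8, O3, N6 and N2, and it shares C5-C8 with the six-membered ring. The formal charges on N2 and N6 are absent from the product. C5 and C8 are drawn there as stereocentres, each with a defined configuration. For both reaction energies the reactant side's energy is taken off the product side's: a difference between the separate, relaxed molecules of the two sides; the level is B3LYP-D3(BJ)/def2-SVP in the gas phase, for geometries and harmonic frequencies too; in this class two molecules become one. In electronic energy the reaction energy is -8.4 kcal/mol, with zero-point energy -5.2 kcal/mol: this step's correction comes to +3.2 kcal/mol. The correction is a change in zero-point energy, the energy that every vibration keeps even at absolute zero: two molecules end as one, so free motion has turned into further vibrations, and the product side holds more zero-point energy. Across all classes, over 22,029 computed steps in which two molecules become one (none larger than 28 non-hydrogen atoms), the median of the corrections is +4.5 kcal/mol and four in five fall between +3.4 kcal/mol and +5.6 kcal/mol; without a class to go by, the estimate is the electronic reaction energy plus 4.5 kcal/mol, give or take 1.1 kcal/mol. That margin comes from the classes counted, most of them cycloadditions, and holds less often outside them. For the 152 steps counted in this class alone the correction has a median of +3.0 kcal/mol and spans +2.5 kcal/mol to +3.4 kcal/mol in four cases of five; this step's own correction lies inside that range. The finer rule puts the reaction energy with zero-point energy of a further step of the class at its electronic reaction energy plus 3.0 kcal/mol, margin 0.5 kcal/mol, as far as that range reaches from the median; the margins told here describe the correction's spread, not the reaction energy's accuracy. Here the rule by the count of molecules yields -3.9 kcal/mol and the calculation -5.2 kcal/mol: a gap of 1.3 kcal/mol, outside that rule's margin of 1.1 kcal/mol. Worked with the class's median, -8.4 kcal/mol plus 3.0 kcal/mol comes to -5.4 kcal/mol, 0.2 kcal/mol from the computed -5.2 kcal/mol, inside the class's margin of 0.5 kcal/mol; of the two the class's rule lands nearer.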